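The reactant `C[C:9](=[CH2:2])[CH2:5][S:3][C:4]#[N:7]` carries a methyl group on C9, the inner carbon of its alkene. C9 is joined by a double bond to the methylene carbon C2 and by a single bond to a second methylene carbon, C5. C5 holds the sulfur atom S3, and S3 holds the cyano group, in which C4 is triply bonded to N7. The two ends of this chain, C2 and N7, are unbonded in the reactant, and neither molecule of the step bears a formal charge. The product is the isomer `C[C:9]([CH2:2][N:7]=[C:4]=[S:3])=[CH2:5]`. The step drawn here, read from left to right, is a [3,3]-sigmatropic rearrangement of an allylic cyanate or thiocyanate to an isocyanate or isothiocyanate. Six atoms react, lying in the order C2, C9, C5, S3, C4, N7 along the chain of the reactant, and at the saddle point they form a ring of six atoms. N7-C2 is the new bond, and it joins the two ends of the chain. The S3-C5 bond breaks, which parts the sulfur atom from its methylene carbon. The other bonds of the chain change their order in the same step: C5-C9 rises to a double bond, C9-C2 drops to a single bond, C4-S3 rises to a double bond, and N7-C4 drops to a double bond. The methyl group on C9 and the hydrogens on C2 and C5 keep their bonds. New in the product are the isothiocyanate group on C2, with C4 between N7 and S3, and the alkene that now ends in C5. Both barriers are electronic energies in the gas phase, counted from the reactant at its lowest located minimum, on geometries from B3LYP-D3(BJ)/def2-SVP. This step's barrier reads 21.0 kcal/mol at B3LYP/def2-SVP and 19.3 kcal/mol at B3LYP-D3(BJ)/def2-SVP, a move by -1.7 kcal/mol. Eight of ten of the 165 steps of its class computed alike show a move between -2.7 kcal/mol and -0.8 kcal/mol, with a median of -1.8 kcal/mol: this step lies inside that span. The barrier at B3LYP/def2-SVP with the class's median added came within 1.0 kcal/mol of the barrier at B3LYP-D3(BJ)/def2-SVP in eight of ten or more of these steps: allow for as much on a next step of the class. For this step the sum is 19.2 kcal/mol and the barrier at B3LYP-D3(BJ)/def2-SVP 19.3 kcal/mol: 0.1 kcal/mol apart, within the allowance; without the median added the miss is 1.7 kcal/mol; this step is one of the 165 steps counted.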